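`FC(F)(F)[C:9]([CH:7]=[C:10]=[O:3])=[O:1].[CH2:8]=[O:4]>>FC(F)(F)[C:9]1=[CH:7][C:10](=[O:3])[O:4][CH2:8][O:1]1`

`Cl[C:9]([CH:7]=[C:10]=[O:3])=[O:1].[CH2:8]=[O:4]>>Cl[C:9]1=[CH:7][C:10](=[O:3])[O:4][CH2:8][O:1]1`

One class holds both reactions shown: taken from left to right as drawn, either one is a [4+2] cycloaddition of an alpha-oxoketene with a carbonyl compound to a 1,3-dioxin-4-one.

The trifluoromethyl member and the chloro member share one left-hand partner, formaldehyde, and one reacting chain in the other partner: O1 is double-bonded to C9, C9 is bonded to C7, C7 is double-bonded to C10, and C10 is double-bonded to O3. Each right-hand side is a single molecule with a six-membered ring. In both members the ring runs from C9 through C7, C10, O4, C8 and O1 back to C9, and O3 stands outside it as a carbonyl oxygen on C10. Two bonds form: O1-C8 and C10-O4. No connection between two atoms breaks. O1-C9 drops to a single bond, C7-C10 drops to a single bond, and C8-O4 drops to a single bond, while C9-C7 rises to a double bond. The one changed group is the substituent on C9: the trifluoromethyl group in the trifluoromethyl member, a chlorine atom in the chloro member. On both sides this group sits on C9, an atom whose bonds to O1 and C7 change. C9 stands next to O1, an end of the new O1-C8 bond, and C10, an end of the new C10-O4 bond, lies two bonds from C9.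

Two reaction energies within 1.0 kcal/mol of each other are too close to call; otherwise the more negative one is named as the lower; structures are not part of the comparison: reactants and products are those optimised at B3LYP-D3(BJ)/def2-SVP for both levels; only the level changes; the reaction energies stay electronic and in the gas phase; for both members the reaction energy is taken between the separate, relaxed molecules of the two sides, right-hand side less left-hand side.

At B3LYP-D3(BJ)/def2-SVP, -35.2 kcal/mol is computed as the reaction energy of the trifluoromethyl member, -24.5 kcal/mol as that of the chloro member; the difference comes to 10.7 kcal/mol, and the lower value belongs to the trifluoromethyl member.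

At ωB97M-V/def2-TZVP the reaction energy of the trifluoromethyl member is -34.1 kcal/mol and that of the chloro member -25.1 kcal/mol: a difference of 9.0 kcal/mol, and the trifluoromethyl member lies lower.

The difference, the chloro member's reaction energy less the trifluoromethyl member's, is itself a reaction energy: that of a formal exchange, the chloro member's reaction run forwards and the trifluoromethyl member's run backwards.

The step from B3LYP-D3(BJ)/def2-SVP to ωB97M-V/def2-TZVP changes the reaction energy of the trifluoromethyl member by +1.1 kcal/mol and that of the chloro member by -0.6 kcal/mol; the difference between the two changes by 1.7 kcal/mol, from +10.7 kcal/mol to +9.0 kcal/mol.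

For 824 pairs from 468 reactions of the class, a pair's difference changes by a median of 0.6 kcal/mol, against 1.3 kcal/mol for a reaction energy alone, both as sizes; in eight pairs out of ten the change is 1.4 kcal/mol or less; of 551 pairs with a lower member at B3LYP-D3(BJ)/def2-SVP, that member is still the lower at ωB97M-V/def2-TZVP in 472, the other one in 1, and the call is too close in 78; this pair is part of that count.

For a pair of the class that was not counted, take the difference as it stands at B3LYP-D3(BJ)/def2-SVP and use that value at ωB97M-V/def2-TZVP: eight pairs out of ten stay within 1.4 kcal/mol; the ranking is kept in 472 of 551 ranked pairs; for a single reaction energy the median shift is 1.3 kcal/mol, two times the difference's 0.6 kcal/mol or more; the 1.4 kcal/mol reflects how the differences scatter, not how accurate either level is.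

For this pair the rule is off by 1.7 kcal/mol, a miss outside the 1.4 kcal/mol that covers eight pairs in ten; and the trifluoromethyl member keeps the lower reaction energy from B3LYP-D3(BJ)/def2-SVP to ωB97M-V/def2-TZVP.

How often such an estimate holds was counted on some computed cases of the class; for further cases it may hold less often.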